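`Fc1cc(F)cc([C:7]#[N+:6][CH2-:4])c1.CN(C)[C:3]#[N:8]`

I start with the drawing. C7 carries a phenyl ring with two fluorine atoms and is triply bonded to N6. N6 bears the formal plus charge and links to C4, a methylene end with the formal minus charge. In the partner, C3 carries the dimethylamino group and is triply bonded to N8. The whole reaction, then: `Fc1cc(F)cc([C:7]#[N+:6][CH2-:4])c1.CN(C)[C:3]#[N:8]>>CN(C)[C:3]1=[N:8][CH2:4][N:6]=[C:7]1c1cc(F)cc(F)c1`. As drawn, from left to right, this step is a 1,3-dipolar cycloaddition of a nitrile ylide to a cyano group. I read the right side now. Two bonds must form: C7-C3 and C4-N8. The drawn product is a five-membered ring. It keeps the dimethylamino group on C3 and the aryl ring on C7.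

Now the questions. How high is the barrier of this step? Counted from where? Does the number stay put when I change the method on the same geometries? What does a continuum medium do to it? And where does the step end?

Before any energy I fix my convention. The level is ωB97M-V/def2-TZVP//B3LYP-D3(BJ)/def2-SVP in the gas phase, the energies are given in electronic energy and a barrier is counted from the separated molecules, unless something else is named. The saddle point lies at a barrier of 7.3 kcal/mol at ωB97M-V/def2-TZVP//B3LYP-D3(BJ)/def2-SVP in the gas phase, in electronic energy, above the separated molecules. That is one number. The same saddle point carries a barrier of 15.4 kcal/mol at ωB97M-V/def2-TZVP//B3LYP-D3(BJ)/def2-SVP in the gas phase, in electronic energy, above the complex of the two partners. I want the distance between the two zeros themselves. Counted from the complex of the two partners the barrier in electronic energy at B3LYP-D3(BJ)/def2-SVP in the gas phase is 10.8 kcal/mol higher than counted from the separated molecules. Keep basis-set superposition in mind: with a double-zeta basis, partners that sit close use each other's basis functions, so the complex and the saddle point both come out a few kcal/mol too low relative to the separated molecules.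

I leave every structure alone and swap only the method. With the saddle point and the minima on both sides kept as optimised at B3LYP-D3(BJ)/def2-SVP, the barrier in electronic energy above the separated molecules in the gas phase comes to 5.1 kcal/mol at B3LYP-D3(BJ)/def2-SVP, 7.2 kcal/mol at B3LYP-D3(BJ)/def2-TZVP, 8.6 kcal/mol at M06-2X/def2-TZVP, 7.2 kcal/mol at ωB97X-D/def2-SVP and 7.3 kcal/mol at ωB97M-V/def2-TZVP. I take each shift against the geometry's own method, one at a time. From B3LYP-D3(BJ)/def2-SVP to B3LYP-D3(BJ)/def2-TZVP//B3LYP-D3(BJ)/def2-SVP the barrier, counted from the separated molecules, rises by 2.1 kcal/mol; both barriers are in electronic energy in the gas phase. Next, from B3LYP-D3(BJ)/def2-SVP to M06-2X/def2-TZVP//B3LYP-D3(BJ)/def2-SVP the barrier, counted from the separated molecules, rises by 3.5 kcal/mol; both barriers are in electronic energy in the gas phase. And then, from B3LYP-D3(BJ)/def2-SVP to ωB97X-D/def2-SVP//B3LYP-D3(BJ)/def2-SVP the barrier, counted from the separated molecules, rises by 2.1 kcal/mol; both barriers are in electronic energy in the gas phase.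

Last comes the medium, with the method back at the geometry's own. Two solvents, two models each. Going from the gas phase to a conductor-like polarizable continuum model of acetonitrile at B3LYP-D3(BJ)/def2-SVP, in electronic energy, raises the barrier, counted from the separated molecules, by 3.3 kcal/mol. Next, going from the gas phase to the SMD (solvation model based on density) continuum model of acetonitrile at B3LYP-D3(BJ)/def2-SVP, in electronic energy, raises the barrier, counted from the separated molecules, by 4.9 kcal/mol. For the other solvent, going from the gas phase to a conductor-like polarizable continuum model of toluene at B3LYP-D3(BJ)/def2-SVP, in electronic energy, raises the barrier, counted from the separated molecules, by 1.8 kcal/mol. Then, going from the gas phase to the SMD (solvation model based on density) continuum model of toluene at B3LYP-D3(BJ)/def2-SVP, in electronic energy, raises the barrier, counted from the separated molecules, by 3.9 kcal/mol.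

Now the end of the path. The step has a reaction energy of -57.7 kcal/mol at B3LYP-D3(BJ)/def2-SVP in the gas phase, in electronic energy, between the minima at the two ends of the path. The path shows a reaction energy of -64.2 kcal/mol at ωB97M-V/def2-TZVP//B3LYP-D3(BJ)/def2-SVP in the gas phase, in electronic energy, between the minima at the two ends of the path.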